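`Cl[Si:4]Cl.Clc1ccc([SiH3:3])cc1`

How far has H3 travelled from one silicon atom to the other by the time this step reaches its transition state? You begin with the drawing: `Cl[Si:4]Cl.Clc1ccc([SiH3:3])cc1>>Clc1ccc([SiH2:3][SiH:4](Cl)Cl)cc1`. The step drawn here, read from left to right, is an insertion of a silylene into the Si-H bond of a hydrosilane. Of the two molecules on the left, partner A is `Cl[Si:4]Cl`, which bears Si4, and partner B is `[SiH3:3]c1ccc(Cl)cc1`, which bears Si3 and H3.

Read the structures before you touch a number. Si4 carries its two chlorine atoms and nothing else. Si3 carries three hydrogens, H3 among them, and a benzene ring that bears a chlorine atom. On the right, Si4 carries both chlorine atoms, the former H3 and Si3, while Si3 keeps its ring and two hydrogens. What has to change? Si4-Si3 forms, Si4-H3 forms, and Si3-H3 breaks: two bonds form and one breaks, all in the same step. No bond of the ring changes.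

That leaves three questions for you. How close have the two silicon atoms come at the transition state? Where does H3 stand between them? And does charge pass from one partner to the other on the way?

Take the silicon atoms. The optimised structure has Si4-Si3 measuring 2.43 Å at the transition state, against Si4-Si3 measuring 2.34 Å at the product end of the path. Now H3. Si4-H3 at the transition state, 1.71 Å, and Si3-H3, 1.74 Å, are about the same. For comparison, you have Si4-H3 measuring 1.49 Å at the product end of the path and Si3-H3 measuring 1.49 Å at the reactant end of the path.

Lengths give you distances, but how far has the bonding itself changed? A word on terms: by bond order is meant the Wiberg bond order in the IAO basis, by charge the IAO charge, at B3LYP-D3(BJ)/def2-SVP. Take the two bonds to H3: Si3-H3 and Si4-H3 are about equally far along at the transition state. For the new bond between the silicon atoms, Si4-Si3 has covered 66% of the way to its product bond order at the transition state. On average the three forming and breaking bonds stand at 65% of their change in bond order, and the transition state is late.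

Which partner gives electrons? Partner B has given up 0.13 e of charge at the transition state, and partner A has taken up 0.13 e of charge at the transition state. Look at the receiving atom itself: the path runs from Si4 with a charge of 0.50 e at the reactant end of the path to Si4 with a charge of 0.44 e at the transition state.

What does the passage cost? For the energies, unless the sentence names something else, read every energy as electronic energy at ωB97M-V/def2-TZVP on geometries from B3LYP-D3(BJ)/def2-SVP in the gas phase and every barrier as measured from the complex of the two partners. This step costs a 23.0 kcal/mol barrier at ωB97M-V/def2-TZVP//B3LYP-D3(BJ)/def2-SVP in the gas phase, in electronic energy, above the complex of the two partners. And where does it end? It finishes with a -25.7 kcal/mol reaction energy at ωB97M-V/def2-TZVP//B3LYP-D3(BJ)/def2-SVP in the gas phase, in electronic energy, between the minima at the two ends of the path.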